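I start with the drawing: `C/[N+:8]([O-:6])=[CH:7]/c1ccc(F)cc1.C[C:5]#[C:3]C(F)F>>C[N:8]1[O:6][C:3](C(F)F)=[C:5](C)[C@@H:7]1c1ccc(F)cc1`.

I read the left side. C7 carries one hydrogen and a para-fluorophenyl ring. It is double-bonded to N8, which carries a methyl group and a formal positive charge. O6 sits on N8 and carries the formal negative charge. Now the alkyne. C5 carries a methyl group. C3 carries a difluoromethyl group.

I read the right side. C7 is joined to C5, and O6 is joined to C3. So two bonds form, C7-C5 and O6-C3. C7-N8 drops to a single bond. The product holds a ring of five atoms: N8, O6, C3, C5 and C7. C5-C3 is drawn there as a double bond.

As drawn, from left to right, this step is a 1,3-dipolar cycloaddition of a nitrone to an alkyne.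

Now the energies. The saddle point and the minima on both sides were optimised at B3LYP-D3(BJ)/def2-SVP. Every other level is a single point on those geometries. What does each of those levels do to the barrier? How high is the barrier at each level? And what is the reaction energy at each?

Unless something else is named, barriers are counted from the complex of the two partners and given in electronic energy, in the gas phase, at B3LYP-D3(BJ)/def2-SVP.

I take the two other levels one at a time. For the first single point, in electronic energy in the gas phase, the change from B3LYP-D3(BJ)/def2-SVP to B3LYP/6-31G(d)//B3LYP-D3(BJ)/def2-SVP raises the barrier, counted from the complex of the two partners, by 1.3 kcal/mol. For the second single point, in electronic energy in the gas phase, the change from B3LYP-D3(BJ)/def2-SVP to M06-2X/6-311+G(d,p)//B3LYP-D3(BJ)/def2-SVP raises the barrier, counted from the complex of the two partners, by 1.7 kcal/mol.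

I commit to the barriers themselves now. In the calculation, keeping the structures of the saddle point and of the minima on both sides as B3LYP-D3(BJ)/def2-SVP gave them, the barrier in electronic energy above the complex of the two partners in the gas phase is 21.8 kcal/mol at B3LYP-D3(BJ)/def2-SVP, 23.1 kcal/mol at B3LYP/6-31G(d) and 23.5 kcal/mol at M06-2X/6-311+G(d,p).

That leaves the two ends of the path. The optimisation level puts the step at a -31.2 kcal/mol reaction energy in electronic energy between the minima at the two ends of the path at B3LYP-D3(BJ)/def2-SVP in the gas phase. The first single point gives a -31.7 kcal/mol reaction energy in electronic energy between the minima at the two ends of the path at B3LYP/6-31G(d)//B3LYP-D3(BJ)/def2-SVP in the gas phase. The second single point gives a -34.9 kcal/mol reaction energy in electronic energy between the minima at the two ends of the path at M06-2X/6-311+G(d,p)//B3LYP-D3(BJ)/def2-SVP in the gas phase.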